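`C[Si:1](C)(C)[C:6](c1ccc(F)cc1)=[O:2]`

Reading the drawing, groups at the reacting atoms to start with: Si1 carries three methyl groups and sits directly on C6, the carbonyl carbon. C6 also carries a phenyl ring with a fluorine para to it, and O2 is double-bonded to C6. The whole step as drawn: `C[Si:1](C)(C)[C:6](c1ccc(F)cc1)=[O:2]>>C[Si:1](C)(C)[O:2][C:6]c1ccc(F)cc1`. The step drawn here, read from left to right, is a 1,2-shift of silicon from carbon to oxygen in an acylsilane.

The reactant is the acylsilane itself, a neutral molecule with no formal charge anywhere, and silicon stands where a ketone has its second carbon group. Neighbour count for later: C6 has three (Si1, O2 and the ipso carbon of the ring), O2 has one (C6), and Si1 has four (the three methyl carbons and C6).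

Three atoms carry all the changes, so I track just those. Si1-O2 forms. Si1-C6 breaks. C6-O2 drops to a single bond. One molecule goes in and one comes out, so the two sides are isomers. The three methyl groups stay on silicon. The six-membered ring stays whole, fluorine included, and its bond to the carbon that carried the carbonyl stays as drawn.

New in the product: O2 now bears both Si1 and C6, and Si1 has O2 as its fourth neighbour. C6 bears just O2 and the ring, with no hydrogen and no formal charge written on it, which makes it a carbene carbon as drawn.

Electronic energies in the gas phase, barriers from the reactant at its lowest located minimum; both levels on geometries from B3LYP-D3(BJ)/def2-SVP. The barrier of this step: 34.9 kcal/mol at B3LYP-D3(BJ)/def2-SVP; 28.1 kcal/mol at ωB97M-V/def2-TZVP; the move, -6.8 kcal/mol. Over 77 steps of the class, computed alike, that change has a median of -7.0 kcal/mol; its middle eight tenths run from -7.7 kcal/mol to -6.7 kcal/mol: this step lies inside that span. The barrier at B3LYP-D3(BJ)/def2-SVP with the class's median added came within 0.7 kcal/mol of the barrier at ωB97M-V/def2-TZVP in eight of ten or more of these steps: allow for as much on a next step of the class. On this step itself 34.9 kcal/mol with the median added gives 27.9 kcal/mol, 0.2 kcal/mol from the 28.1 kcal/mol at ωB97M-V/def2-TZVP: within that allowance; taken as it is, the barrier at B3LYP-D3(BJ)/def2-SVP misses that at ωB97M-V/def2-TZVP by 6.8 kcal/mol; this step is itself among the 77 steps counted.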